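At the reactant end of the path stand two partners, the nitrile ylide `[CH:8]#[N+:5][CH2-:6]` and the alkyne `[CH:3]#[C:4]CCCC`. At this end no bond joins them. Read the ylide along its chain of three heavy atoms. C8 carries one hydrogen and is drawn with a triple bond to N5, N5 bears the formal plus charge, and C6 is a methylene end that bears the formal minus charge. The alkyne is a simple chain: C3 is the end carbon with its hydrogen, and C4 is drawn with a triple bond to C3 and carries the butyl chain.

The step as drawn is `[CH:8]#[N+:5][CH2-:6].CCCC[C:4]#[CH:3]>>CCCC[C:4]1=[CH:3][CH2:6][N:5]=[CH:8]1`. As drawn, from left to right, this step is a 1,3-dipolar cycloaddition of a nitrile ylide to an alkyne.

Compare the two sides of the arrow, atom by atom. Two bonds form: C8-C4 joins the hydrogen-bearing end of the ylide to the alkyne carbon with the chain, and C6-C3 joins the methylene end to the alkyne carbon with the hydrogen. C4-C3 and C8-N5 are each drawn triple on the left and double on the right. The drawn product `CCCC[C:4]1=[CH:3][CH2:6][N:5]=[CH:8]1` is a five-membered ring with a butyl chain on it, and it carries no formal charges. Going round that ring, the atoms run C4, C3, C6, N5, C8.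

What I want from the calculation is the height of the climb and where along the path the top stands. Two conventions first. Barriers are counted from the complex of the two partners; unless something else is named they are given in electronic energy, in the gas phase, at B3LYP-D3(BJ)/def2-SVP. By bond order is meant the Wiberg bond order in the IAO basis, by charge the IAO charge.

How far apart do C8 and C4 stand on the reactant side of the path, and C6 and C3? 3% into the stretch of the path in which the bonds change, the electronic energy at B3LYP-D3(BJ)/def2-SVP in the gas phase stands at 8.6 kcal/mol above the complex of the two partners; C8-C4 is 2.72 Å long (bond order 0.06), C6-C3 is 2.71 Å long (0.06).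

The path has a single stage.

Where does the transition state lie? The transition state lies at 27% of the stretch of the path in which the bonds change.

How high is that point? The calculation finds a 12.6 kcal/mol barrier in electronic energy above the complex of the two partners at B3LYP-D3(BJ)/def2-SVP in the gas phase. Beside it stands a 13.8 kcal/mol barrier in electronic energy above the complex of the two partners at ωB97M-V/def2-TZVP//B3LYP-D3(BJ)/def2-SVP in the gas phase.

And how far have the bonds come there? Judged by how far the bond changes have come at the transition state, 21% on average (under 40% early, over 60% late), the transition state is early; the per cent of the stretch says where it lies on the way, which is another measure.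

Then the two new bonds, C8-C4 and C6-C3: what lengths and bond orders do they reach on the far side of the transition state? 96% into the stretch of the path in which the bonds change, the electronic energy at B3LYP-D3(BJ)/def2-SVP in the gas phase stands at 69.0 kcal/mol below the complex of the two partners; C8-C4 is 1.63 Å long (bond order 0.99), C6-C3 is 1.64 Å long (0.98).

From the point at 96% of that stretch the energy has 17.0 kcal/mol yet to fall to the minimum at the product end of the path. The calculation gives a -86.0 kcal/mol reaction energy in electronic energy between the minima at the two ends of the path at B3LYP-D3(BJ)/def2-SVP in the gas phase.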